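The reactant `C[C@:4]1([C:5](N)=[O:6])[NH:2][CH2:3]1` is a three-membered ring made of N2, C3 and C4. N2 carries one hydrogen and C3 is a methylene carbon. C4 is the quaternary ring atom: it bears a methyl group and the carboxamide carbon C5, which in turn holds the oxygen O6 and an amino group. The product `[H]/[N:2]=[C:4](\C)[CH2:3][O+:6]=[C-:5]N` is an open chain. In it N2 is doubly bonded to C4, C3 links C4 to O6, and C5 is drawn with a negative formal charge next to a positively charged O6. Reading one drawing against the other, C3-N2 breaks, C3-O6 forms and C4-C5 breaks. The whole step is `C[C@:4]1([C:5](N)=[O:6])[NH:2][CH2:3]1>>[H]/[N:2]=[C:4](\C)[CH2:3][O+:6]=[C-:5]N`, and the reacting atoms form a ring of five atoms at the saddle point.

What would one expect from the drawings alone? The forecaster reasoned that the small ring is the weak point and that O6 lies within reach of C3. It therefore expected C3-N2 to stretch first, with O6 swinging in on the methylene carbon as in an internal displacement. The forecaster argued that the loss of C4-C5 makes sense only once the new bond to oxygen is essentially in place, so the path should run as two distinct events over one saddle point. The forecaster judged the product to be much less stable than the reactant, since a carbonyl group and a carbon-carbon bond are given up and a charge-separated carbene is made. From this it expected a product-like saddle point and a large barrier.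

Two conventions are needed for the walk along the path. On energies, barriers are counted from the minimum at the reactant end of the path; unless something else is named they are given in electronic energy, in the gas phase, at B3LYP-D3(BJ)/def2-SVP. On the electronic descriptors, the charges are IAO charges and the bond orders are of Wiberg's kind, in the IAO basis.

The place to look at on the way up is the methylene carbon C3, between the nitrogen and the oxygen: at 25% of the stretch of the path in which the bonds change the electronic energy at B3LYP-D3(BJ)/def2-SVP in the gas phase is 76.8 kcal/mol above the minimum at the reactant end of the path, with C3-O6 at 2.04 Å (bond order 0.31), C4-C5 at 1.56 Å (0.85), C3-N2 at 2.25 Å (0.55). Where is the top of the profile? The transition state comes at 35% of the stretch of the path in which the bonds change. The calculation gives a barrier of 82.0 kcal/mol in electronic energy above the minimum at the reactant end of the path at B3LYP-D3(BJ)/def2-SVP in the gas phase. A single-point refinement on the same geometry yields a barrier of 81.0 kcal/mol in electronic energy above the minimum at the reactant end of the path at ωB97M-V/def2-TZVP//B3LYP-D3(BJ)/def2-SVP in the gas phase. On the height, the blind forecast of 52.0 kcal/mol for the barrier in electronic energy above the minimum at the reactant end of the path at B3LYP-D3(BJ)/def2-SVP in the gas phase lies 30.0 kcal/mol under the calculated value. As to where the saddle point stands among the bond changes, the blind forecast that the transition state would be late does not hold: judged by how far the bond changes have come, the transition state is central.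

Beyond the top, attention moves to the link between the quaternary carbon and the carboxamide carbon. Concerning the sequence, along the path C3-O6 changes before C4-C5. The same link can be set against the ring bond: along the path C4-C5 lags behind C3-N2. Near the product end of the stretch the chain can be inspected again: at 99% of the stretch of the path in which the bonds change the electronic energy at B3LYP-D3(BJ)/def2-SVP in the gas phase is 55.6 kcal/mol above the minimum at the reactant end of the path, with C3-O6 at 1.45 Å (bond order 0.91), C4-C5 at 2.23 Å (0.13), C3-N2 at 2.39 Å (0.03).

Two matters remain, the form of the path and the relative timing at C3. The blind forecast that the path would run in two stages holds: the path runs in two stages through a single transition state, with no minimum between them. For the pair of bonds at the methylene carbon, the forecast that C3-N2 would change before C3-O6 along the path has the numbers leaning in its favour: on the way up they put C3-N2 ahead, though not by enough on every measure for a firm call.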